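I start from the drawings. The ylide `C/[N+:2]([CH2-:6])=[CH:1]/C#N` is the same in both reactions. It has a methyl group on N2, a bare methylene end at C6, and a cyano group on C1. The alkyne is what varies. In the cyano member it is `N#C[C:5]#[CH:7]`, in the trifluoromethyl member `FC(F)(F)[C:5]#[CH:7]`. C7 carries only hydrogen in both. The varied group sits on C5, an atom that itself takes a new bond. Two bonds form, C1-C5 and C6-C7, and a five-membered ring with one nitrogen results.

What would one say from the structures alone? The forecaster reasoned that the ylide gives electron density to the alkyne. It reasoned that a better accepting alkyne should mean a lower barrier. The forecaster argued that the cyano group conjugates with the triple bond and should pull down its empty orbital strongly. The forecaster thought the trifluoromethyl group would act only through the sigma framework. The forecaster also thought it would take up more room next to C1. The forecaster expected the cyano member to have the lower barrier, and it expected the gap to be limited, since both groups should withdraw.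

I fix the convention: unless something else is named, an energy here is an electronic energy at ωB97M-V/def2-TZVP on geometries from B3LYP-D3(BJ)/def2-SVP in the gas phase, and a barrier is counted from the separated molecules. On which member lies below, the blind forecast that the cyano member would have the lower barrier does not hold: the barrier in electronic energy above the separated molecules at ωB97M-V/def2-TZVP//B3LYP-D3(BJ)/def2-SVP in the gas phase for the trifluoromethyl member, -1.2 kcal/mol, is lower than that for the cyano member, 0.2 kcal/mol. For the size of the gap, the blind forecast of 3.0 kcal/mol for the gap by which the cyano member would lie below the other, both barriers taken in electronic energy above the separated molecules at ωB97M-V/def2-TZVP//B3LYP-D3(BJ)/def2-SVP in the gas phase, came out 4.4 kcal/mol too large. I write the difference down once: the barrier in electronic energy above the separated molecules at ωB97M-V/def2-TZVP//B3LYP-D3(BJ)/def2-SVP in the gas phase of the trifluoromethyl member lies 1.4 kcal/mol below that of the cyano member.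

Now the two saddle points. The changed group is on C5. I ask about C1-C5 at once. In the optimised structures, C1-C5 at the transition state of the trifluoromethyl member, 2.51 Å, is shorter than that bond at the transition state of the cyano member, 2.70 Å. Then the other new bond, at the unsubstituted end: C6-C7 at the transition state of the trifluoromethyl member, 2.46 Å, is longer than that bond at the transition state of the cyano member, 2.33 Å.

Next, how far the bonds have come. A definition is needed here: bond orders are Wiberg bond orders in the IAO basis, at B3LYP-D3(BJ)/def2-SVP. With that in hand, the mean share of their change in bond order that the two forming bonds have made at the transition state of the cyano member, 17%, and that at the transition state of the trifluoromethyl member, 18%, are about the same. I also note that the transition state is early in both members. Within the trifluoromethyl member, at the transition state of the trifluoromethyl member, C6-C7 and C1-C5 are about equally far along. How evenly do the bonds change in each? The calculation finds that the synchronicity at the transition state of the trifluoromethyl member, 0.91, is larger than that at the transition state of the cyano member, 0.68.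

Where does each step end? At the product side, the reaction energy in electronic energy between the separate, relaxed molecules of the two sides at ωB97M-V/def2-TZVP//B3LYP-D3(BJ)/def2-SVP in the gas phase for the trifluoromethyl member, -82.4 kcal/mol, is lower than that for the cyano member, -78.1 kcal/mol.

One check at the level of the geometries: the barrier in electronic energy above the separated molecules at B3LYP-D3(BJ)/def2-SVP in the gas phase for the cyano member, -3.2 kcal/mol, and that for the trifluoromethyl member, -4.1 kcal/mol, are about the same.

Back to the bond at the substituted carbon. Which distance at the transition state goes with the barrier in this pair?

In this pair the lower barrier in electronic energy above the separated molecules at ωB97M-V/def2-TZVP//B3LYP-D3(BJ)/def2-SVP in the gas phase goes with the shorter C1-C5 distance at the transition state.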